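A: Read the labels in `N(Cc1n(c([c:8](n1)[Cl:1])Cl)C)c1ccc2sncc2c1.C[S-:9]>>n1(C)c(Cl)[c:8]([S:9]C)nc1CNc1ccc2c(c1)cns2.[Cl-:1]`: C8-S9 forms and C8-Cl1 breaks.

B: What do the two sides look like around those atoms?

A: The substrate has a five-membered ring with two nitrogens and two carbons that each bear chlorine. C8 is one of those two carbons, and S9 carries the negative charge of the methanethiolate. On the right, S9 and its methyl group stand on C8, and Cl1 has left as chloride. The drawing shows an attack by an anion on a halogen-bearing aromatic carbon.

B: Three things are open, then. How high is the saddle point, in which kind of energy, and from what is the count made? Does one number answer all of that?

A: For the energies, gas-phase electronic energy is meant, measured from the separate molecules, unless noted. Behind both energies and geometries stands a neural network potential named OrbMol v2. For this step the computation returns a barrier of 6.0 kcal/mol above the separate molecules, in electronic energy. The path started from one initial conformer.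

B: That is bare electronic energy. What happens when we turn to free energy?

A: The barrier counted from the separate molecules grows by 12.2 kcal/mol when free energy (Grimme's treatment of low modes, 298 K, 1 atm) replaces electronic energy.

B: What does the treatment of low modes after Grimme do?

A: Each vibration's entropy lies between that of a harmonic oscillator and that of a free rotor, the softer vibrations closer to the rotor, while zero-point energy and enthalpy stay harmonic.

B: And what figure does the step carry in free energy?

A: This step carries a barrier of 18.2 kcal/mol above the separated molecules, in free energy.

B: From what else can a barrier between two partners be counted?

A: The same saddle point also has a barrier of 39.5 kcal/mol above the complex of the two partners, in electronic energy.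

B: How far apart do the two zeros lie?

A: The electronic barrier is 33.5 kcal/mol higher from the two partners' complex than from the separate molecules. Beside that figure stands a barrier of 40.6 kcal/mol above the complex of the two partners, in free energy.

B: Where does the step lead?

A: This step has a reaction energy that comes to -23.8 kcal/mol between the minima at either end, where the products stay together as one complex (a count from the complex of the reactants, not from the separated molecules), in electronic energy. The potential aims to copy ωB97M-V in def2-TZVPD. One shift fitted to DFT on like steps lowered the energy of the saddle point by three tenths of a kcal/mol.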